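Two bonds have to break in `COC(=O)O[C@H]1C[C@H:7]2[N:8]=[N:4][C@@H:9]1[CH:6]=[N:2]2>>COC(=O)O[C@H]1C[CH:7]=[N:2][CH:6]=[CH:9]1.[N:4]#[N:8]`: C9-N4 and N8-C7. No bond forms as drawn between atoms that were unbonded. In the reactant, C7 and C9 are bridgeheads joined by three two-atom bridges: one holds N4 and N8, one holds C6 and N2, and the third is a methylene next to the carbon that bears the methyl carbonate group. With C9-N4 and N8-C7 broken, N4 and N8 leave as a separate molecule, and a six-membered ring stays behind. In that ring C9-C6 rises to a double bond, C7-N2 rises to a double bond and N2-C6 drops to a single bond. N4-N8 is drawn double on the left and triple on the right.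

As drawn, from left to right, this step is a retro-Diels-Alder loss of dinitrogen from the bridged adduct of an azine and an alkene or allene.

The saddle point and the minima on both sides were optimised at B3LYP-D3(BJ)/def2-SVP, and each other level here is a single point on those structures. How high is the barrier at the geometry's own level? How far does that number differ from level to level, and what happens to the reaction energy?

What follows is electronic energy at B3LYP-D3(BJ)/def2-SVP in the gas phase, with each barrier counted from the reactant at its lowest located minimum, wherever nothing else is named. For this step the calculation finds a 6.8 kcal/mol barrier at B3LYP-D3(BJ)/def2-SVP in the gas phase, in electronic energy, above the reactant at its lowest located minimum. The overall change comes to a reaction energy of -31.8 kcal/mol at B3LYP-D3(BJ)/def2-SVP in the gas phase, in electronic energy, between the separate, relaxed molecules of the two sides.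

What does the dispersion term do to this saddle point? At B3LYP-D3(BJ)/def2-SVP, in electronic energy, the D3(BJ) dispersion term moves the barrier, counted from the reactant at its lowest located minimum, by 0.1 kcal/mol: the two values count as about the same. The matching level that lacks the term is B3LYP/def2-SVP. Its single points yield a 6.7 kcal/mol barrier at B3LYP/def2-SVP//B3LYP-D3(BJ)/def2-SVP in the gas phase, in electronic energy, above the reactant at its lowest located minimum. For the overall change they yield a reaction energy of -36.8 kcal/mol at B3LYP/def2-SVP//B3LYP-D3(BJ)/def2-SVP in the gas phase, in electronic energy, between the separate, relaxed molecules of the two sides.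

Next comes a change of basis set alone, to B3LYP-D3(BJ)/6-31G(d). These single points yield a 6.7 kcal/mol barrier at B3LYP-D3(BJ)/6-31G(d)//B3LYP-D3(BJ)/def2-SVP in the gas phase, in electronic energy, above the reactant at its lowest located minimum. With B3LYP-D3(BJ)/def2-SVP as the reference, B3LYP-D3(BJ)/6-31G(d)//B3LYP-D3(BJ)/def2-SVP moves the barrier, counted from the reactant at its lowest located minimum, by no more than 0.1 kcal/mol, in electronic energy in the gas phase: the two values count as about the same. The overall change stands at a reaction energy of -29.8 kcal/mol at B3LYP-D3(BJ)/6-31G(d)//B3LYP-D3(BJ)/def2-SVP in the gas phase, in electronic energy, between the separate, relaxed molecules of the two sides.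

ωB97X-D/def2-SVP keeps the basis set of the geometry's own level and replaces the functional. The saddle point then has an 11.6 kcal/mol barrier at ωB97X-D/def2-SVP//B3LYP-D3(BJ)/def2-SVP in the gas phase, in electronic energy, above the reactant at its lowest located minimum. With B3LYP-D3(BJ)/def2-SVP as the reference, ωB97X-D/def2-SVP//B3LYP-D3(BJ)/def2-SVP gives a barrier, counted from the reactant at its lowest located minimum, that is 4.8 kcal/mol higher, in electronic energy in the gas phase. For the overall change there is a reaction energy of -30.2 kcal/mol at ωB97X-D/def2-SVP//B3LYP-D3(BJ)/def2-SVP in the gas phase, in electronic energy, between the separate, relaxed molecules of the two sides.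

The remaining level, ωB97M-V/def2-TZVP, replaces functional and basis set at once. Its single points yield a 10.2 kcal/mol barrier at ωB97M-V/def2-TZVP//B3LYP-D3(BJ)/def2-SVP in the gas phase, in electronic energy, above the reactant at its lowest located minimum. With B3LYP-D3(BJ)/def2-SVP as the reference, ωB97M-V/def2-TZVP//B3LYP-D3(BJ)/def2-SVP gives a barrier, counted from the reactant at its lowest located minimum, that is 3.4 kcal/mol higher, in electronic energy in the gas phase. The overall change stands at a reaction energy of -35.1 kcal/mol at ωB97M-V/def2-TZVP//B3LYP-D3(BJ)/def2-SVP in the gas phase, in electronic energy, between the separate, relaxed molecules of the two sides.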